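Which bonds have to be made and broken in `[NH:7]=[CH2:8].C[C:5]1=C[C:3]1(O)[OH:4]>>C/[C:5](=C/[C:3](O)=[O:4])[CH2:8][NH2:7]`, and where does the barrier of this step stand among its like?

The class of this step gathers steps that start from two molecules, drawn from a public data set and recomputed at one level, in each of which, as here, a carbon-carbon bond forms, a hydrogen-nitrogen bond forms, a carbon-carbon bond breaks, a hydrogen-oxygen bond breaks, a carbon-oxygen single bond becomes a double bond and a carbon-nitrogen double bond becomes a single bond. Membership goes by the changing bonds and by which of them share an atom, not by what else the molecules bear; the largest member has 10 non-hydrogen atoms.

The bonds to be made are C8-C5 and N7-H4, and the bonds to be broken are C3-C5 and O4-H4. C3-O4 rises to a double bond, and C8-N7 drops to a single bond. One molecule is methanimine: C8 is a methylene end, doubly bonded to N7, and N7 carries one hydrogen. The other is a cyclopropene, a three-membered carbon ring made of C3, C5 and one unlabelled carbon that bears a hydrogen. The ring double bond joins C5 to that unlabelled carbon, and C5 bears a methyl group. C3 is the saturated ring atom and bears two hydroxyl groups: one is O4 with its hydrogen H4, and the other is a second hydroxyl group outside the reacting atoms. At the saddle point the reacting atoms form a ring of six atoms, running C8, C5, C3, O4, H4, N7. The product is an open chain: C5 bears the new aminomethyl group, C8 with N7, beside its methyl group, and its double bond joins it to the former ring carbon, which now bears C3. C3 is the carbon of a carboxylic acid group with O4 as its carbonyl oxygen, and N7 is an amine nitrogen bearing the former H4.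

One level throughout, B3LYP-D3(BJ)/def2-SVP, geometries and harmonic frequencies included; 298.15 K, ideal gases at 1 atm each; in this class two molecules meet at the saddle point; each barrier is taken from the separated molecules. Zero-point energy, thermal enthalpy and entropy all change on the way up; the first two changes, and minus the temperature times the third, make the electronic barrier a free energy of activation. This step's barrier: 11.4 kcal/mol in electronic energy, 22.8 kcal/mol in free energy; the correction is +11.4 kcal/mol. At the saddle point the two partners travel and tumble as one body; the free motion that is lost shows in the entropy term, +12.4 kcal/mol by itself. The class is counted over 129 steps: their median correction is +11.1 kcal/mol, and four in five of them fall between +9.9 kcal/mol and +12.4 kcal/mol; the step told here lies inside that range. On a further step of the class add 11.1 kcal/mol to the electronic barrier and keep a margin of 1.3 kcal/mol: that held in at least four of five counted steps. On this step the rule predicts 22.5 kcal/mol, the calculation finds 22.8 kcal/mol, 0.3 kcal/mol away, inside the margin. With the geometries unchanged, a better level, ωB97M-V/def2-TZVP, gives this step an electronic barrier of 20.9 kcal/mol.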